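`C[CH:9]=[N+:6]=[N-:3].C[C:7]1=[CH:8]C1`

Look at the bonds before anything else. C9-C8 forms and N3-C7 forms; these are the two new bonds of the step. The partners are `C[CH:9]=[N+:6]=[N-:3]`, which carries C9, N6 and N3 in a row, and `C[C:7]1=[CH:8]C1`, a three-membered carbon ring that holds C7 and C8 as its double bond. C9 bears a methyl group and a hydrogen; C7 bears a methyl group, C8 a hydrogen. What happens to the bonds already there? As drawn, C9-N6 drops to a single bond, and C8-C7 drops to a single bond as well. The product is `C[C@@H:9]1[N:6]=[N:3][C@@:7]2(C)C[C@@H:8]12`. In it you find N6 and N3 joined by a double bond, and the small carbon ring kept, now sharing its C7 and C8 edge with the new ring.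

How are the reacting atoms arranged at the saddle point? C9, N6, N3, C7 and C8 form a ring of five atoms there, closed by the two bonds being made.

Now you need an energy, and an energy needs a convention. Here it is: barriers are counted from the separated molecules; unless something else is named they are given in electronic energy, in the gas phase, at B3LYP-D3(BJ)/def2-SVP. The saddle point and the minima on both sides were optimised at that level, and every other level I name is a single point on those structures.

So two questions stand open. How high is the barrier at each of the levels? And by how much does each of them differ from the number of the geometry's own level?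

Take the barriers one level after another, starting with the level of the optimisation and going on through the four others. In the calculation, with the saddle point and the minima on both sides kept as optimised at B3LYP-D3(BJ)/def2-SVP, the barrier in electronic energy above the separated molecules in the gas phase comes to 6.4 kcal/mol at B3LYP-D3(BJ)/def2-SVP, 8.6 kcal/mol at B3LYP-D3(BJ)/def2-TZVP, 7.7 kcal/mol at PBE0-D3(BJ)/def2-TZVP, 9.6 kcal/mol at ωB97M-V/def2-TZVP and 11.6 kcal/mol at ωB97X-D/def2-TZVP.

What about the energy of the whole step? The geometry's own level yields a reaction energy in electronic energy between the separate, relaxed molecules of the two sides at B3LYP-D3(BJ)/def2-SVP in the gas phase that comes to -60.1 kcal/mol. With the same name and the other basis set you get a reaction energy in electronic energy between the separate, relaxed molecules of the two sides at B3LYP-D3(BJ)/def2-TZVP//B3LYP-D3(BJ)/def2-SVP in the gas phase that comes to -56.4 kcal/mol. Next comes a reaction energy in electronic energy between the separate, relaxed molecules of the two sides at PBE0-D3(BJ)/def2-TZVP//B3LYP-D3(BJ)/def2-SVP in the gas phase that comes to -66.4 kcal/mol. Then you have a reaction energy in electronic energy between the separate, relaxed molecules of the two sides at ωB97M-V/def2-TZVP//B3LYP-D3(BJ)/def2-SVP in the gas phase that comes to -66.6 kcal/mol. The remaining level returns a reaction energy in electronic energy between the separate, relaxed molecules of the two sides at ωB97X-D/def2-TZVP//B3LYP-D3(BJ)/def2-SVP in the gas phase that comes to -63.7 kcal/mol.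

Now the shifts of the barrier, in the same order of levels. To begin, going from B3LYP-D3(BJ)/def2-SVP to B3LYP-D3(BJ)/def2-TZVP//B3LYP-D3(BJ)/def2-SVP, in electronic energy in the gas phase, raises the barrier, counted from the separated molecules, by 2.1 kcal/mol. For the next level, going from B3LYP-D3(BJ)/def2-SVP to PBE0-D3(BJ)/def2-TZVP//B3LYP-D3(BJ)/def2-SVP, in electronic energy in the gas phase, raises the barrier, counted from the separated molecules, by 1.3 kcal/mol. Then, going from B3LYP-D3(BJ)/def2-SVP to ωB97M-V/def2-TZVP//B3LYP-D3(BJ)/def2-SVP, in electronic energy in the gas phase, raises the barrier, counted from the separated molecules, by 3.2 kcal/mol. And to close the row, going from B3LYP-D3(BJ)/def2-SVP to ωB97X-D/def2-TZVP//B3LYP-D3(BJ)/def2-SVP, in electronic energy in the gas phase, raises the barrier, counted from the separated molecules, by 5.1 kcal/mol.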